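`c1cncc(S[C:4]([O:1][CH2:5][CH:7]=[CH2:2])=[S:8])c1`

Two bonds have to be dealt with here, S8-C2 and O1-C5, in this reaction: `c1cncc(S[C:4]([O:1][CH2:5][CH:7]=[CH2:2])=[S:8])c1>>c1cncc(S[C:4](=[O:1])[S:8][CH2:2][CH:7]=[CH2:5])c1`. As drawn, from left to right, this step is a [3,3] rearrangement of an O-allylic thiono compound to the S-allylic thiolo compound, drawn as one step. On the left stands a molecule with an allyl group held through oxygen: O1 links the methylene carbon C5 to C4, and C4 carries S8 as a thione sulfur, drawn double. The alkene of that allyl group lies between C7 and its terminal carbon C2. On the right stands an isomer, built from the same atoms, with the allyl group held through sulfur. S8-C2 is the new bond, and it joins the terminal carbon C2 to sulfur. O1-C5 breaks, and the allyl group is gone from oxygen. At the centre of the molecule, C4-O1 rises to a double bond, giving a carbonyl group, and S8-C4 drops to a single bond. In the allyl part, C5-C7 rises to a double bond and C7-C2 drops to a single bond. C5 is the terminal alkene carbon on the right. C5 and C2 are both methylene carbons with no substituent, and C7 carries one hydrogen. C4 also holds a further sulfur atom, and that sulfur joins it to a pyridine ring, at a ring carbon separated from the nitrogen by one other carbon. The two reaction energies told here are taken between the reactant and the product, each at its lowest located minimum, as the product side's energy less the reactant side's; the geometries, the harmonic frequencies and the energies all come from one level, B3LYP-D3(BJ)/def2-SVP in the gas phase; throughout this class one molecule becomes another; free energies are for ideal gases at 298.15 K, each species at 1 atm. For this step the calculation gives a reaction energy of -12.5 kcal/mol in electronic energy and of -13.7 kcal/mol in free energy: its correction is -1.2 kcal/mol. By itself the entropy term is -0.7 kcal/mol: no molecule is gained or lost, so little free motion is traded for vibration or back; the remaining -0.5 kcal/mol of the correction comes from zero-point energy and thermal enthalpy. Taking every class together, over 14,077 computed steps in which one molecule becomes another, none larger than 26 non-hydrogen atoms, the middle one of the corrections is 0.0 kcal/mol; four in five stay between -1.7 kcal/mol and +2.8 kcal/mol; for any such step of a class not counted here the electronic reaction energy stands as the estimate; margin 2.8 kcal/mol. Within the class, over 344 counted steps, the correction has its median at -1.0 kcal/mol; -1.8 kcal/mol to -0.2 kcal/mol holds four of five; this step's own correction lies inside that range. Knowing the class sharpens the estimate: take 1.0 kcal/mol off the electronic reaction energy of a further step to reach the one in free energy, margin 0.8 kcal/mol, as far as that range reaches from the median; such a margin covers the correction alone and says nothing of how accurate either reaction energy is. Here the rule by the count of molecules leaves -12.5 kcal/mol as it stands, and the calculation gives -13.7 kcal/mol: a gap of 1.2 kcal/mol, inside that rule's margin of 2.8 kcal/mol. The class's rule yields -12.5 kcal/mol less 1.0 kcal/mol, that is -13.5 kcal/mol, and leaves 0.2 kcal/mol to the computed -13.7 kcal/mol: inside the class's margin of 0.8 kcal/mol; the nearer estimate is the class's.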